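Five atoms make up the ring in which the bonds change at the saddle point, an endo arrangement with methyl as the reference group, and the reaction as drawn labels them: `[CH2:4]=[S+:1][O-:6].C/[CH:3]=[CH:8]\C(F)(F)F>>C[C@H:3]1[O:6][S:1][CH2:4][C@H:8]1C(F)(F)F`.

The step drawn here, read from left to right, is a 1,3-dipolar cycloaddition of a sulfine (a thiocarbonyl oxide) to an alkene.

What does the sulfine bring to that ring? In `[CH2:4]=[S+:1][O-:6]`, the methylene carbon C4 is double-bonded to S1, which carries a formal positive charge. S1 is also bonded to O6, which carries a formal negative charge.

What does the alkene bring? In `C/[CH:3]=[CH:8]\C(F)(F)F`, C3 bears the methyl group and a hydrogen, while C8 bears the trifluoromethyl group and a hydrogen. The two groups stand cis across the double bond between these carbons.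

Which bonds change? Two bonds form: C4-C8 joins the methylene end to the carbon with the trifluoromethyl group, and O6-C3 joins the oxygen to the carbon with the methyl group. C4-S1 drops to a single bond, and C8-C3 drops to a single bond.

What is new in the product? `C[C@H:3]1[O:6][S:1][CH2:4][C@H:8]1C(F)(F)F` is a neutral five-membered ring with sulfur and oxygen as neighbours, and C3 and C8 are now stereocentres.

Both barriers count from the separated molecules, at B3LYP-D3(BJ)/def2-SVP, with geometries and harmonic frequencies of that level, as ideal gases at 298.15 K and 1 atm each; in this class two molecules meet at the saddle point. To reach a free energy of activation the electronic barrier is corrected for zero-point energy, for thermal enthalpy and, through minus the temperature times its change, for entropy. This step's barrier is 6.5 kcal/mol in electronic energy and 21.4 kcal/mol in free energy: a correction of +14.9 kcal/mol. The entropy term alone comes to +14.0 kcal/mol: at the saddle point two molecules move as one unit, and free motion has turned into vibration. The class is counted over 491 steps: their median correction is +14.9 kcal/mol, and four in five of them fall between +14.0 kcal/mol and +15.8 kcal/mol; the step told here lies inside that range. The rule to carry over: electronic barrier plus 14.9 kcal/mol gives the barrier in free energy, within 0.9 kcal/mol for at least four in five counted steps. 6.5 kcal/mol plus 14.9 kcal/mol makes 21.4 kcal/mol; computed: 21.4 kcal/mol; the gap, 0.0 kcal/mol, lies inside the margin. The def2-SVP basis is too small for the bonds of oxidised sulfur. B3LYP-D3(BJ)/def2-SVP puts this step's electronic barrier too low: on the same geometries ωB97M-V/def2-TZVP gives 17.8 kcal/mol.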